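`C[C:9]1(C)[C:8](=O)[O:7][C@H:5]1c1ccc([N+](=O)[O-])cc1>>C[C:9](C)=[CH:5]c1ccc([N+](=O)[O-])cc1.O=[C:8]=[O:7]`

`C[C:9]1(C)[C:8](=O)[O:7][C@@H:5]1c1ccoc1>>C[C:9](C)=[CH:5]c1ccoc1.O=[C:8]=[O:7]`

As drawn, from left to right, either reaction is a loss of carbon dioxide from a beta-lactone ([2+2] cycloreversion to an alkene).

The 4-nitrophenyl member and the 3-furyl member share one reacting core. Each reactant contains a four-membered ring, a cyclic ester. Going round that ring, C5 is bonded to O7, O7 to C8, C8 to C9, and C9 back to C5. C8 is the carbonyl carbon and carries an oxygen outside the ring, C9 bears two methyl groups, and C5 bears one hydrogen and the group that varies. In both reactions two bonds of the ring break, C9-C8 and C5-O7, and the ring opens into two molecules. C9-C5 rises to a double bond. O7-C8 rises to a double bond as well. The one change from member to member is the group on C5, an atom of the ring that loses its bond to O7 and is also an end of the new double bond. In the 4-nitrophenyl member this group is a benzene ring joined directly to C5, with a nitro group para to that junction. In the 3-furyl member it is a five-membered ring with one oxygen, joined directly to C5 through a ring carbon one atom removed from that oxygen. The products of each reaction are carbon dioxide, built from C8, O7 and the carbonyl oxygen, and an alkene that joins the dimethyl-substituted C9 to C5, which keeps its hydrogen and its ring substituent.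

Either member's barrier starts from the reactant at its lowest located minimum; gaps of 1.0 kcal/mol or less are left uncalled; both levels are asked on one set of geometries, optimised at B3LYP-D3(BJ)/def2-SVP; electronic energy and the gas phase hold for every barrier here.

The 4-nitrophenyl member's barrier stands at 39.2 kcal/mol and the 3-furyl member's at 32.6 kcal/mol at B3LYP-D3(BJ)/def2-SVP; between the two lies a gap of 6.6 kcal/mol, the 3-furyl member being the lower.

At ωB97M-V/def2-TZVP one finds a barrier of 45.7 kcal/mol for the 4-nitrophenyl member and of 39.4 kcal/mol for the 3-furyl member: the 3-furyl member has the lower one, by 6.3 kcal/mol.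

Going from B3LYP-D3(BJ)/def2-SVP to ωB97M-V/def2-TZVP, the barrier of the 4-nitrophenyl member moves by +6.5 kcal/mol, that of the 3-furyl member by +6.8 kcal/mol; the gap between the two, counted as the 3-furyl member's barrier less the 4-nitrophenyl member's, changes from -6.6 kcal/mol to -6.3 kcal/mol, by 0.3 kcal/mol.

Across 196 counted pairs of 106 reactions in this class, 6.1 kcal/mol is the median size of a barrier's move and 0.8 kcal/mol that of a gap's; eight of ten gaps move by 2.0 kcal/mol or less; 151 of the pairs have a gap that is called at B3LYP-D3(BJ)/def2-SVP: at ωB97M-V/def2-TZVP the order is kept in 119 of these, turned round in 4 and too close to call in 28; this pair is one of those counted.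

Where a further pair of the class comes in, the gap at B3LYP-D3(BJ)/def2-SVP carries over to ωB97M-V/def2-TZVP as it is, within 2.0 kcal/mol in eight cases of ten; the barriers themselves move at least twice as far: 6.1 kcal/mol in the median against 0.8 kcal/mol; how true either level is lies outside these numbers.

With 0.3 kcal/mol, the move of this pair's gap lies within the 2.0 kcal/mol that eight of ten keep; the order of the two holds, with the 3-furyl member the lower at B3LYP-D3(BJ)/def2-SVP as at ωB97M-V/def2-TZVP.

How often such an estimate holds was counted on some computed cases of the class; for further cases it may hold less often.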